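`[N:9]1([C:1]([C@:5]2(N(CCC2)C(c2ccc(cc2)/C(N)=N\[H])=O)C)=O)[CH2:8][CH2:2][CH:7]([CH2:4][CH2:3]1)[O:6]CC(=O)O`

Carbonyl carbon C1 sits on ring nitrogen N9, and C1 also carries C5, a quaternary carbon that holds a methyl group and belongs to another nitrogen ring. Opposite N9, O6 sits on C7 and leads into an oxyacetic acid tail. `[N:9]1([C:1]([C@:5]2(N(CCC2)C(c2ccc(cc2)/C(N)=N\[H])=O)C)=O)[CH2:8][CH2:2][CH:7]([CH2:4][CH2:3]1)[O:6]CC(=O)O` The moving part is the ring C8-C2-C7-C4-C3-N9. The step is a piperidine ring leaving its chair. The chair is the one in which O6 on C7 is equatorial. The ring begins as a chair and finishes as a twist-boat. A neural network potential named OrbMol v2 produced both geometries and energies.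

The forecaster began at N9, judged it an amide nitrogen lying almost flat in conjugation with carbonyl C1, and reasoned that this centre offered little torsional resistance and left the chair already somewhat strained, which put both the barrier and the twist-boat penalty a little under the carbocyclic values. Next the forecaster weighed the bulky acyl group with its quaternary C5, which crowded C3 and C8 in the amide plane, and supposed that twisting might relieve a little of that strain. O6 was thought to cost little on reaching an isoclinal position, for the ether oxygen was small and the gauche contacts around C7 were mild. The oxyacetic acid tail, pointing away from the ring, was assumed to follow along with its conformation preserved and to add no large effect, though the forecaster allowed for a slightly different gas-phase contact by its acid group. The path was pictured as running through an eclipsed, half-chair-like region, with the torsions around C7 the most strained. From these reasons the forecaster settled on a moderate barrier and a twist-boat lying somewhat above the chair.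

Gas-phase electronic energy is meant, measured from the starting form. Crossing takes a 9.8 kcal/mol barrier. One initial conformer stands behind the barrier. For the barrier the forecast was 10.0 kcal/mol, 0.2 kcal/mol too high. The step ends 5.4 kcal/mol above its start. For end minus start the guess was 4.5 kcal/mol, 0.9 kcal/mol too low. The potential imitates ωB97M-V with def2-TZVPD. Ring shape comes next. The ring's puckering amplitude reads 0.58 Å in the transition structure, against 0.57 Å in the chair and 0.75 Å in the twist-boat. The following readings concern N9, which is bonded to C1, C3 and C8. At the saddle point the sum of the three bond angles at N9 comes to 360°; it is about 360° in the chair and about 360° in the twist-boat. At the saddle point the departure from flat about C1-N9 comes to about 5°. The ring in its final form faces a barrier of 4.4 kcal/mol for the way back. The inverted chair lies beyond this step and was not calculated.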